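Student: Here is a step, `O=[S@@:6](C(F)(F)F)[O:5][CH2:3][CH:2]=[CH2:9]>>O=[S@:6](C(F)(F)F)([CH2:9][CH:2]=[CH2:3])=[O:5]`: which bonds have to be made and broken, and what can I say about its barrier?

Tutor: Let us take the bonds one at a time: C9-S6 forms and C3-O5 breaks. As drawn, from left to right, this step is a [2,3] rearrangement of an allyl sulfinate to an allyl sulfone. The reactant, `[CH2:9]=[CH:2][CH2:3][O:5][S@@:6](=O)C(F)(F)F`, has S6 bonded to a doubly bonded oxygen, to a trifluoromethyl group and to O5. O5 links S6 to C3, a methylene carbon of the allyl chain. C2, bearing one hydrogen, stands between C3 and C9, and C9 is the methylene end of the carbon-carbon double bond. Now look at the product, `[CH2:3]=[CH:2][CH2:9][S:6](=O)(=[O:5])C(F)(F)F`. There the allyl chain hangs on sulfur through its other end, and C3 is the terminal methylene carbon. C2-C3 rises to a double bond. C9-C2 drops to a single bond. O5-S6 rises to a double bond, which gives S6 two doubly bonded oxygens. At the saddle point the reacting atoms form a ring of five atoms: S6, O5, C3, C2 and C9.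

Nothing was optimised in a solvent model: the gas-phase geometries are kept, and the energy in such a model is computed on them as they are; the level is B3LYP-D3(BJ)/def2-SVP throughout, and the kind of energy is electronic; every barrier is taken from the reactant at its lowest located minimum. In the gas phase this step's barrier is 35.8 kcal/mol; in a conductor-like polarizable continuum model of toluene it is 33.5 kcal/mol: a change of -2.3 kcal/mol. Among the steps counted for the class, 96 in all, this change of medium moves the barrier by -1.7 kcal/mol in the median; -2.4 kcal/mol to -1.4 kcal/mol covers eight of ten steps; this step is one of the counted; it lies within that span. Should a further step of the class come up, the barrier in the conductor-like model of toluene is estimated as the one in the gas phase less 1.7 kcal/mol, plus or minus 0.7 kcal/mol (so far does the span reach from its median); the margin tells how well the one medium's barrier can stand in for the other's, nothing on the continuum model's accuracy. Taking this step as the case, 35.8 kcal/mol less 1.7 kcal/mol is 34.1 kcal/mol, beside 33.5 kcal/mol computed in the conductor-like model of toluene, so that 0.6 kcal/mol lies between the two, inside the margin; with nothing taken off the gap would be 2.3 kcal/mol.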